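`C=C/[CH:2]=[CH:1]\[CH:5]=[C:8](\C)[CH2:3]C`

The bond H3-C2 has to be made and the bond H3-C3 has to be broken in `C=C/[CH:2]=[CH:1]\[CH:5]=[C:8](\C)[CH2:3]C>>C=C[CH2:2]/[CH:1]=[CH:5]\[C:8](C)=[CH:3]\C`. Read along the chain of the reactant, C3, C8, C5, C1 and C2 stand in a row of five carbons; C3 carries a methyl group and H3, C8 carries a methyl group, and C2 carries a vinyl group. As drawn, from left to right, this step is a [1,5]-sigmatropic hydrogen shift.

What happens to the carbon chain in the same step? In the drawing, C3-C8 rises to a double bond and C5-C1 rises to a double bond, while C8-C5 drops to a single bond and C1-C2 drops to a single bond. H3 moves from one end of the row of five to the other.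

How high is the saddle point between these two structures? A height needs a convention, and the level is ωB97M-V/def2-TZVP//B3LYP-D3(BJ)/def2-SVP in the gas phase and the energies are given in electronic energy, unless something else is named; a barrier is counted from the reactant at its lowest located minimum. On that count, the calculation arrives at a barrier in electronic energy above the reactant at its lowest located minimum at ωB97M-V/def2-TZVP//B3LYP-D3(BJ)/def2-SVP in the gas phase that comes to 42.7 kcal/mol.

From where else can the same saddle point be counted? The path has a minimum at its reactant end, and this minimum is a starting point of its own. Counted from there, the saddle point has a barrier in electronic energy above the minimum at the reactant end of the path at ωB97M-V/def2-TZVP//B3LYP-D3(BJ)/def2-SVP in the gas phase that comes to 36.7 kcal/mol.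

What becomes of the number when the geometries stay as they are and the energy is taken at other levels? The barrier in electronic energy above the reactant at its lowest located minimum in the gas phase, always with the saddle point and the minima on both sides as optimised at B3LYP-D3(BJ)/def2-SVP, comes to 40.4 kcal/mol at B3LYP-D3(BJ)/def2-SVP, 41.8 kcal/mol at B3LYP-D3(BJ)/6-31G(d), 42.4 kcal/mol at ωB97X-D/6-311+G(d,p), 43.0 kcal/mol at ωB97X-D/def2-TZVP and 42.7 kcal/mol at ωB97M-V/def2-TZVP.

How large is the shift against the level that gave the geometries? The calculation offers three such comparisons. Set against B3LYP-D3(BJ)/def2-SVP, B3LYP-D3(BJ)/6-31G(d)//B3LYP-D3(BJ)/def2-SVP raises the barrier, counted from the reactant at its lowest located minimum, by 1.4 kcal/mol, both in electronic energy in the gas phase. In the next comparison, set against B3LYP-D3(BJ)/def2-SVP, ωB97X-D/6-311+G(d,p)//B3LYP-D3(BJ)/def2-SVP raises the barrier, counted from the reactant at its lowest located minimum, by 2.0 kcal/mol, both in electronic energy in the gas phase. In the third, set against B3LYP-D3(BJ)/def2-SVP, ωB97X-D/def2-TZVP//B3LYP-D3(BJ)/def2-SVP raises the barrier, counted from the reactant at its lowest located minimum, by 2.6 kcal/mol, both in electronic energy in the gas phase.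

Where does the step lead? The product has the former H3 bonded to C2, and the vinyl group stays on C2.

The step has a reaction energy in electronic energy between the minima at the two ends of the path at ωB97M-V/def2-TZVP//B3LYP-D3(BJ)/def2-SVP in the gas phase that comes to -0.6 kcal/mol.

The same path has a reaction energy in electronic energy between the minima at the two ends of the path at B3LYP-D3(BJ)/def2-SVP in the gas phase that comes to 1.3 kcal/mol.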